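`FC(F)(F)[C:5]#[N+:3][O-:4].C/[N:6]=[CH:1]/CC(F)(F)F>>C[N:6]1[C:5](C(F)(F)F)=[N:3][O:4][C@H:1]1CC(F)(F)F`

`[CH:5]#[N+:3][O-:4].C/[N:6]=[CH:1]/CC(F)(F)F>>C[N:6]1[CH:5]=[N:3][O:4][C@@H:1]1CC(F)(F)F`

The two reactions drawn here belong to one class: read from left to right, each is a 1,3-dipolar cycloaddition of a nitrile oxide to an imine.

Same in the trifluoromethyl member and the hydrogen member: the imine, and the set of bonds that change. In the imine, N6 carries a methyl group and is double-bonded to C1, and C1 carries one hydrogen and a trifluoroethyl group. The other molecule is a nitrile oxide, a chain of three atoms: C5 is triple-bonded to N3, and N3 is singly bonded to O4, with a formal plus charge on N3 and a formal minus charge on O4. Two new bonds form in each reaction, C5-N6 and O4-C1, so the two ends of the chain join the two ends of the imine double bond. No bond breaks as drawn. C5-N3 goes from triple to double, and N6-C1 drops to a single bond.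

The one thing changed is the group on C5: a trifluoromethyl group in the trifluoromethyl member, a hydrogen atom in the hydrogen member. C5 is one end of the new C5-N6 bond, so the varied group sits directly on an atom that gains a bond. The trifluoroethyl group on C1 is present in both members.

Each product is a neutral five-membered ring, running O4, N3, C5, N6, C1 and back to O4. C1 is drawn as a stereocentre, and the varied group stays on C5.

Gaps of 1.0 kcal/mol or less are left uncalled; the numbers compared are electronic energies in the gas phase; either member's barrier starts from the separated molecules; both levels are asked on one set of geometries, optimised at B3LYP-D3(BJ)/def2-SVP.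

The trifluoromethyl member's barrier stands at 9.8 kcal/mol and the hydrogen member's at 14.6 kcal/mol at B3LYP/def2-SVP; the gap is 4.8 kcal/mol, and the lower barrier is the trifluoromethyl member's.

For the trifluoromethyl member the barrier at B3LYP-D3(BJ)/def2-SVP is 3.1 kcal/mol, for the hydrogen member it is 9.0 kcal/mol; between the two lies a gap of 5.9 kcal/mol, the trifluoromethyl member being the lower.

The trifluoromethyl member's barrier moves by -6.7 kcal/mol from B3LYP/def2-SVP to B3LYP-D3(BJ)/def2-SVP, the hydrogen member's by -5.6 kcal/mol; taken as the hydrogen member's barrier less the trifluoromethyl member's, the gap is +4.8 kcal/mol at B3LYP/def2-SVP and +5.9 kcal/mol at B3LYP-D3(BJ)/def2-SVP, a move of 1.1 kcal/mol.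

With 70 pairs of 61 reactions of this class counted, the sizes of the moves have these medians: 7.5 kcal/mol for a barrier, 1.1 kcal/mol for a gap; for eight of ten gaps the move is 1.8 kcal/mol or less; of the 50 pairs whose gap is called at B3LYP/def2-SVP, the order is kept at B3LYP-D3(BJ)/def2-SVP by 47, turned round by none and too close to call for 3; this pair is among those counted.

Should a further pair of this class come up, the gap at B3LYP/def2-SVP stands for the gap at B3LYP-D3(BJ)/def2-SVP, give or take 1.8 kcal/mol in eight cases of ten; against a gap's 1.1 kcal/mol, a barrier's own median move is 7.5 kcal/mol: twice as much or more; what is counted is how the change of level carries through a pair, not the error of either level.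

The gap of this pair moves by 1.1 kcal/mol, which lies within the 1.8 kcal/mol of eight in ten; the trifluoromethyl member has the lower barrier at B3LYP/def2-SVP and at B3LYP-D3(BJ)/def2-SVP alike: the order holds.

How often such an estimate holds was counted on some computed cases of the class; for further cases it may hold less often.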